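`CC(C)O[C:1]([N-:10][N+:8]#[C:3]C)=[C:4](C)[CH3:7]`

How does a hydrogen travel from one end of this nitrile imine to the other, and how high is the climb?

Start with the bonds that must change: H7-C3 has to form and H7-C7 has to break, in the reaction `CC(C)O[C:1]([N-:10][N+:8]#[C:3]C)=[C:4](C)[CH3:7]>>CC(C)O/[C:1](=[N:10]/[N:8]=[CH:3]/C)[C:4](C)=[CH2:7]`. The step drawn here, read from left to right, is a [1,6] shift of hydrogen from a methyl group, cis to the dipole on the far carbon of the vinyl group, to the nitrile carbon of an N-vinyl nitrile imine, giving an azine. This shift is one of two rival steps of this nitrile imine, and this calculation does not show it to beat the other, ring closure to a 4H-pyrazole; with an alkoxy group on its inner carbon the product has an azine's skeleton, but strictly it is a hydrazonate ester.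

Let us read the reactant slowly, atom by atom. C3 carries a methyl group and is joined to N8 by a triple bond as drawn. N8 bears the formal positive charge, and N10, the next atom along the chain, bears the formal negative charge. N10 is bonded to C1, and C1 carries the isopropoxy group and a double bond to C4. C4 holds two methyl groups. C7 is the carbon of one of them, and H7 is one of its hydrogens. Walk along the chain from C7 through C4, C1, N10 and N8 to C3: that makes six atoms, and H7 has to pass from one end of them to the other.

Now read the product as drawn. The former H7 stands on C3, and C7 is a methylene end. C7-C4 rises to a double bond, C4-C1 drops to a single bond and C1-N10 rises to a double bond. N8-C3 is drawn as a double bond in the product, and the formal charges on N8 and N10 are gone.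

That is what the drawing can tell you, and from here on we need the calculation. Unless something else is named, an energy here is an electronic energy at B3LYP-D3(BJ)/def2-SVP in the gas phase and a barrier is counted from the minimum at the reactant end of the path. Also, by bond order is meant the Wiberg bond order in the IAO basis, by charge the IAO charge. The path has a single stage.

Where does the transition state lie? The transition state lies at 47% of the stretch of the path in which the bonds change. Now keep your eye on H7 and its two neighbours, C3 and C7: the point at 47% of the stretch of the path in which the bonds change has an electronic energy at B3LYP-D3(BJ)/def2-SVP in the gas phase of 17.0 kcal/mol above the minimum at the reactant end of the path, with 1.45 Å for H7-C3 (bond order 0.37), 1.30 Å for H7-C7 (0.56).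

How high is the climb to that saddle point? The calculation gives a barrier of 17.0 kcal/mol at B3LYP-D3(BJ)/def2-SVP in the gas phase, in electronic energy, above the minimum at the reactant end of the path. Beside it stands a barrier of 20.5 kcal/mol at ωB97M-V/def2-TZVP//B3LYP-D3(BJ)/def2-SVP in the gas phase, in electronic energy, above the minimum at the reactant end of the path.

And how far have the bond changes come at that saddle point? Judged by how far the bond changes have come at the transition state, 40% on average (under 40% early, over 60% late), the transition state is central; the per cent of the stretch says where it lies on the way, which is another measure.

Next, look at H7-C3 and H7-C7 once more: the point at 97% of the stretch of the path in which the bonds change has an electronic energy at B3LYP-D3(BJ)/def2-SVP in the gas phase of 1.8 kcal/mol below the minimum at the reactant end of the path, with 1.10 Å for H7-C3 (bond order 0.87), 1.95 Å for H7-C7 (0.05). At 97% of that stretch the path is not yet at its end: the energy there lies 28.8 kcal/mol above the minimum at the product end of the path. The drawn step has a -30.6 kcal/mol reaction energy at B3LYP-D3(BJ)/def2-SVP in the gas phase, in electronic energy, between the minima at the two ends of the path.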